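`C[C@H:4]([CH:2]=[CH2:1])[O:7][C:8](C)=[CH2:9]>>C/[CH:4]=[CH:2]\[CH2:1][CH2:9][C:8](C)=[O:7]`

`C[Si](C)(C)[C@H:4]([CH:2]=[CH2:1])[O:7][C:8](C)=[CH2:9]>>C[Si](C)(C)/[CH:4]=[CH:2]\[CH2:1][CH2:9][C:8](C)=[O:7]`

The pair shown is made of two reactions of a single class: from left to right as drawn, a Claisen-type [3,3]-sigmatropic rearrangement of an allyl vinyl or allyl aryl ether, sulfide or amine each time.

One group separates these two reactions: the methyl member has a methyl group on C4, and the trimethylsilyl member has a trimethylsilyl group on that carbon, attached through its silicon atom. On the left-hand side of each reaction stands an open-chain ether. Its oxygen, O7, links C4 to C8. C4 also carries a vinyl unit, with C2 double-bonded to the end carbon C1, and C8 is double-bonded to the end carbon C9. On the right-hand side of each reaction stands an open-chain ketone with a carbon-carbon double bond in its chain. That chain runs from C4 through C2, C1 and C9 to C8, and O7 is now the carbonyl oxygen on C8. The same bonds change in both members. C9-C1 forms and O7-C4 breaks. C8-O7 and C4-C2 each rise to a double bond, while C9-C8 and C2-C1 each drop to a single bond. On the left-hand side, the changed group sits on C4, directly on an atom of the breaking bond O7-C4. On the right-hand side, it sits on C4 again, now on one end of the double bond C4-C2.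

At neither level is a structure relaxed again: reactants and products stand as optimised at B3LYP-D3(BJ)/def2-SVP; the reaction energies compared are electronic ones, for the gas phase; both reaction energies are defined alike: the difference between the reactant and the product, each at its lowest located minimum, with the left-hand side subtracted; a difference of 1.0 kcal/mol or less is too close to call; above that, the lower reaction energy is the more negative or less positive one.

The methyl member has a reaction energy of -19.8 kcal/mol at B3LYP-D3(BJ)/def2-SVP, the trimethylsilyl member one of -22.1 kcal/mol; the difference comes to 2.3 kcal/mol, and the lower value belongs to the trimethylsilyl member.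

The methyl member's reaction energy at ωB97M-V/def2-TZVP amounts to -18.9 kcal/mol, the trimethylsilyl member's to -21.6 kcal/mol; the trimethylsilyl member's reaction energy is the lower of the two, by 2.7 kcal/mol.

The difference, the trimethylsilyl member's reaction energy less the methyl member's, is what a formal exchange would cost or give: the trimethylsilyl member's reaction forwards together with the methyl member's backwards.

Between B3LYP-D3(BJ)/def2-SVP and ωB97M-V/def2-TZVP the shifts in reaction energy are +0.9 kcal/mol for the methyl member, +0.5 kcal/mol for the trimethylsilyl member; with its sign, the difference is -2.3 kcal/mol before and -2.7 kcal/mol after the change, 0.4 kcal/mol apart.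

For 1,459 pairs from 1,490 reactions of the class, by size, reaction energies shift by 1.1 kcal/mol in the median and differences change by 0.7 kcal/mol; eight in ten differences change by no more than 1.5 kcal/mol; a lower member is named at B3LYP-D3(BJ)/def2-SVP in 1,071 pairs; at ωB97M-V/def2-TZVP that member stays lower in 929, gives way in 1, and the call is too close in 141; that count includes this pair.

For a pair of the class that was not counted, the difference at B3LYP-D3(BJ)/def2-SVP serves as the estimate at ωB97M-V/def2-TZVP, to within 1.5 kcal/mol eight times out of ten; the ranking is kept in 929 of 1,071 ranked pairs; single reaction energies are shifted more, but less than twice as much: 1.1 kcal/mol against 0.7 kcal/mol in the median; the counts compare one setting with the other and give no verdict on either level.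

Held against that rule, this pair's difference changes by 0.4 kcal/mol, within the rule's 1.5 kcal/mol; the trimethylsilyl member stays the lower member, at B3LYP-D3(BJ)/def2-SVP and at ωB97M-V/def2-TZVP.

How often such an estimate holds was counted on some computed cases of the class; for further cases it may hold less often.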